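We begin with what the forecaster could see: two structures, the bonds that change, the level, the medium and what was asked. What it could not see is any number of the calculation. Let us put the reaction on the board as it stands: `Fc1cccc(/[CH:2]=[S+:4]/[O-:5])c1.CS[CH:8]=[CH2:9]>>CS[C@@H:8]1[O:5][S:4][C@H:2](c2cccc(F)c2)[CH2:9]1`.

As drawn, from left to right, this step is a 1,3-dipolar cycloaddition of a sulfine (a thiocarbonyl oxide) to an alkene.

Partner A is `[O-:5]/[S+:4]=[CH:2]/c1cccc(F)c1`, which bears C2, S4 and O5, and partner B is `[CH2:9]=[CH:8]SC`, which bears C8 and C9. Look at the drawing for a moment. C2 carries the fluorinated aryl ring and a double bond to S4, and S4 carries O5. C8 carries the methylthio group, and C9 is the methylene end of the same alkene. Two bonds form, C2-C9 and O5-C8. The drawn product has a five-membered ring with sulfur and oxygen adjacent.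

Now let us follow the forecaster's reasoning. From the structures one would expect the methylthio group on C8 to donate electrons through its sulfur lone pair. That should make C9 the nucleophilic end of the alkene and should let C8 carry positive charge. The forecaster reasoned that the positively polarized sulfur and the fluorinated ring would make C2 the electrophilic end of the dipole. The forecaster pictured C9 attacking C2, with O5 expected to close onto C8 from a greater distance. The forecaster concluded that the C2-C9 distance should be clearly shorter than the O5-C8 distance. The forecaster inferred an early transition state because the forming bonds would still be long and the ring would be far from closed. The forecaster reasoned that a reactive sulfine and an electron-rich alkene should make for an easy electronic step. The forecaster argued that bringing the two partners together should still add an entropic cost to the free energy.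

Let us turn to the calculation and take the geometry of the saddle point. The computed structure has C2-C9 at 2.01 Å at the transition state. The forecast of 2.15 Å for C2-C9 was 0.14 Å too long, which counts as a hit. At the oxygen terminus we read O5-C8 at 2.52 Å. The forecast of 2.50 Å for O5-C8 was 0.02 Å too short, which counts as a hit. For scale, we write beside these C2-C9 at 1.56 Å at the product end of the path and O5-C8 at 1.41 Å.

Lengths alone leave us wanting a second measure, so let us fix our terms here: charges are IAO charges and bond orders are Wiberg bond orders in the IAO basis, at B3LYP-D3(BJ)/def2-SVP. The saddle point carries a bond order of 0.52 for C2-C9 at the transition state and a bond order of 0.20 for O5-C8. Of the bonds the partners bring with them, we find a bond order of 1.18 for C2-S4, a bond order of 1.42 for C9-C8 and a bond order of 1.14 for O5-S4. Put as progress, C2-C9 stands at 51% of its change in bond order, and O5-C8 stands at 20% of its change in bond order. On average the two forming bonds stand at 36% of their change in bond order. The blind forecast that the transition state would be early holds: this is an early transition state.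

We can move on to the energies, and the convention goes on the board now: energies are given in free energy (harmonic, 1 atm) at ωB97M-V/def2-TZVP//B3LYP-D3(BJ)/def2-SVP in the gas phase, unless something else is named, and a barrier is counted from the complex of the two partners. The frontier orbitals come up for discussion here. Partner B brings the HOMO of partner B at -5.8 eV at B3LYP-D3(BJ)/def2-SVP, and partner A brings the LUMO of partner A at -2.8 eV at B3LYP-D3(BJ)/def2-SVP. The opposite pairing has the HOMO of partner A at -6.4 eV at B3LYP-D3(BJ)/def2-SVP and the LUMO of partner B at 0.1 eV at B3LYP-D3(BJ)/def2-SVP. Setting the two pairings side by side, the gap from the HOMO of partner B to the LUMO of partner A at B3LYP-D3(BJ)/def2-SVP, 3.0 eV, is smaller than the gap from the HOMO of partner A to the LUMO of partner B at B3LYP-D3(BJ)/def2-SVP, 6.5 eV.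

Next we ask what it costs to bring each partner into its shape at the saddle point, and here the electronic distortion energy of partner B at B3LYP-D3(BJ)/def2-SVP in the gas phase, 10.0 kcal/mol, is smaller than that of partner A, 16.0 kcal/mol. Across from that cost we write an electronic interaction energy of -27.2 kcal/mol between the two distorted partners at the transition state at B3LYP-D3(BJ)/def2-SVP in the gas phase.

Two numbers remain on our list. For the step from end to end, the calculation has a reaction energy of -24.3 kcal/mol in free energy (harmonic, 1 atm) between the minima at the two ends of the path at ωB97M-V/def2-TZVP//B3LYP-D3(BJ)/def2-SVP in the gas phase. That leaves the height of the climb. The step as drawn comes out with a 19.1 kcal/mol barrier in free energy (harmonic, 1 atm) above the complex of the two partners at ωB97M-V/def2-TZVP//B3LYP-D3(BJ)/def2-SVP in the gas phase. The blind forecast of 22.0 kcal/mol for the barrier in free energy (harmonic, 1 atm) above the complex of the two partners at ωB97M-V/def2-TZVP//B3LYP-D3(BJ)/def2-SVP in the gas phase was 2.9 kcal/mol too high.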